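The bonds to be made in `CC(=O)[C:5]#[N+:1][O-:6].COC(=O)[C:2]#[C:3]C(F)(F)F>>COC(=O)[c:2]1[c:5](C(C)=O)[n:1][o:6][c:3]1C(F)(F)F` are C5-C2 and O6-C3; no bond has to be broken outright. As drawn, from left to right, this step is a 1,3-dipolar cycloaddition of a nitrile oxide to an alkyne. The nitrile oxide `CC(=O)[C:5]#[N+:1][O-:6]` has C5 joined to N1 by a triple bond and N1 joined to O6 by a single bond. N1 carries the formal positive charge and O6 the formal negative charge, while an acetyl group is the one substituent, standing on C5. C5, N1 and O6 make a chain of three atoms, and its two ends, C5 and O6, are the atoms that take up the new bonds. The alkyne `COC(=O)[C:2]#[C:3]C(F)(F)F` supplies the other two reacting atoms, C2 and C3, joined by a triple bond. C2 bears a methyl ester group through its carbonyl carbon, and C3 bears a trifluoromethyl group. None of C5, C2 and C3 carries hydrogen. The two ends of the alkyne differ, so two orientations of the partners can be drawn. The one drawn here joins the acetyl-bearing C5 to the ester-bearing C2, and O6 to the trifluoromethyl-bearing C3. At the saddle point the reacting atoms C5, N1, O6, C3 and C2 form a ring of five atoms. The product `COC(=O)[c:2]1[c:5](C(C)=O)[n:1][o:6][c:3]1C(F)(F)F` is an isoxazole: its five-membered ring holds the new bonds C5-C2 and O6-C3, the former triple bonds C5-N1 and C2-C3 are now ring bonds, the formal charges are gone, and C5, C2 and C3 keep the acetyl, ester and trifluoromethyl groups. Gas phase, electronic energies, barriers from the separated molecules; the geometries come from B3LYP-D3(BJ)/def2-SVP. Between B3LYP/def2-SVP and B3LYP-D3(BJ)/def2-SVP this step's barrier moves by -7.4 kcal/mol: from 11.9 kcal/mol to 4.5 kcal/mol. That move has a median of -6.8 kcal/mol in its class (111 steps computed alike) and runs from -8.5 kcal/mol to -5.2 kcal/mol in eight of ten: this step lies inside that span. A next step of this class computed alike: its barrier at B3LYP/def2-SVP plus the class's median, give or take 1.7 kcal/mol, is what to expect at B3LYP-D3(BJ)/def2-SVP: it held in eight of ten or more of these steps. This step's own sum, 5.1 kcal/mol, misses its barrier at B3LYP-D3(BJ)/def2-SVP by 0.6 kcal/mol: within the allowance; without the median added the miss is 7.4 kcal/mol; this step is one of the 111 steps counted.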